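At which point between its two ends does the saddle point of the step `N#C[C:7]#[N+:6][O-:8].O=C1C=C(Br)C(=O)[CH:2]=[CH:1]1>>N#C[C:7]1=[N:6][O:8][C@H:2]2C(=O)C(Br)=CC(=O)[C@@H:1]12` lie, and where does that place the step among others of its kind?

The answer starts with what stands on the reacting atoms. In `N#C[C:7]#[N+:6][O-:8]` a linear chain runs through C7, N6 and O8. C7 bears a cyano group, N6 carries the formal positive charge and O8 the formal negative charge. In `O=C1C=C(Br)C(=O)[CH:2]=[CH:1]1` C1 and C2 are the two carbons of a carbon-carbon double bond in a six-membered ring. The same ring holds two ketone carbonyl groups and a second carbon-carbon double bond, and one carbon of that second double bond bears bromine. C1 and C2 each bear one hydrogen, and each is bonded to one carbonyl carbon. The carbonyl carbon beside C2 is bonded on its other side to the carbon with the bromine. The carbonyl carbon beside C1 is bonded on its other side to the ring carbon with a hydrogen. The two alkene ends thus differ in what stands beyond their carbonyl neighbours.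

As drawn, from left to right, this step is a 1,3-dipolar cycloaddition of a nitrile oxide to an alkene.

Two bonds form: C7-C1 and O8-C2. The carbon with the cyano group therefore joins C1, and the oxygen joins C2, the end on the side of the bromine. C1-C2 drops to a single bond. C7-N6, drawn as a triple bond on the left, stands as a double bond in the product. N6-O8 is drawn as a single bond on both sides. Both formal charges are gone in the product. There, C7, N6, O8, C2 and C1 make up a new ring, fused to the six-membered ring along C1-C2. C7 keeps its cyano group. The bromine stays on its ring carbon, and the double bond at that carbon is untouched by the step. C1 and C2 each keep their hydrogen and are drawn as defined stereocentres. At the saddle point the reacting atoms form a ring of five atoms: C7, C1, C2, O8 and N6.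

How far have C7-C1 and O8-C2 come at that saddle point?

At B3LYP-D3(BJ)/def2-SVP in the gas phase: electronic energies, counted from the complex of the two partners; a bond's progress is the share made of its change in Wiberg bond order between the path's two ends. 14.6 kcal/mol is the barrier, -25.1 kcal/mol the reaction energy. The saddle point in numbers: C7-C1 2.17 Å (bond order 0.31) and O8-C2 2.31 Å (bond order 0.22). The 1,461 steps of its class, computed alike, have a median of 26% for how far the two forming bonds have come at the saddle point, and eight of ten lie between 21% and 31%; here it is 28% on the mean: this step lies inside that span. Up to a reaction energy of -34.6 kcal/mol, their median, these steps make up the more downhill half, with saddle points at a median of 24%; the other half at 29%: in this class the bonds have come less far at the saddle points of the more downhill steps; this step is of the less downhill half. Three classes computed alike, in the order of their median reaction energies, each with that median and with the median of how far the bonds have come at its saddle points: this step's class, 1,461 steps: -34.6 kcal/mol, 26%; a rearrangement of an isocyanide to a nitrile, 195 steps: -19.3 kcal/mol, 61%; a retro-Diels-Alder loss of an alkyne from a 7-oxanorbornadiene to a furan, 90 steps: +11.2 kcal/mol, 60%. On a next step of this step's class allow for 5 points to either side of the class's median: eight of ten or more of its steps lie within that; less far the more downhill that next step is. For steps of this kind the more reliable ωB97M-V/def2-TZVP puts the reaction energy about 10 kcal/mol lower than B3LYP-D3(BJ)/def2-SVP does, which would make it about -35 kcal/mol for this step. At ωB97M-V/def2-TZVP the median reaction energy for this step's class would be about -45 kcal/mol in place of -34.6 kcal/mol.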